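What sits on the reacting atoms? In the reactant `N=[C:1]=[N:7][C:8](=O)[CH3:3]` the methyl carbon C3 is bonded to C8, the carbonyl carbon, which also carries an oxygen and the nitrogen N7. N7 is bonded in turn to C1, the middle carbon of the cumulated unit, whose other neighbour is a terminal nitrogen bearing a hydrogen. In the product `[H]/N=[C:1](\[N:7]=[C:8]=O)[CH3:3]` the methyl group stands on C1.

Which bonds have to change? C3-C1 forms and C3-C8 breaks. The reacting atoms C3, C8, N7 and C1 make up a ring of four atoms at the transition state.

What would one expect from the structures alone? The forecaster reasoned that a methyl group has no lone pair to offer the receiving carbon. It would therefore have to bridge two carbons in an awkward five-coordinate arrangement, and the barrier was expected to be high. The forecaster thought that an electrophilic C1 and a C8 growing into an isocyanate carbon should give some relief. Both partial bonds to the bridging methyl were expected to be well stretched. The forecaster argued that C8 would be stabilised by donation from its oxygen and from N7 as the methyl leaves, while C1 would have to bend and rehybridise to bind it. It therefore expected the cleavage of C3-C8 to be slightly further along in bond order than the new bond.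

The energies are electronic energies at B3LYP-D3/TZVP in the gas phase, each side as the set optimised it: the energies and the saddle point come from the RGD1 data set, which assigned the saddle point to this reaction with a trained classifier and reports no path followed from it at a DFT level. Ours are the bond orders (Wiberg, IAO basis) and the IAO charges, at B3LYP-D3(BJ)/def2-SVP on the set's geometries.

How long are the two partial bonds? In the optimised saddle point C3-C8 at the transition state, 1.95 Å, is shorter than C3-C1, 2.08 Å. For the breaking bond, the blind forecast of 1.95 Å for C3-C8 at the transition state is exactly the calculated value and counts as a hit. The forecast of 1.92 Å for C3-C1 is 0.16 Å shorter than the calculated value.

How far has each come? By bond order, C3-C1 has made 35% of its change in bond order, and C3-C8 has made 57% of its change in bond order. On the comparison of the two: the blind forecast that C3-C8 would be further along than C3-C1 at the transition state has the numbers leaning in its favour: they put C3-C8 ahead, though not by enough on every measure for a firm call.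

Which side does the saddle point look like? On average the two forming and breaking bonds stand at 46% of their change in bond order at the transition state, and this is a central transition state.

How high is the climb? The calculation finds a 71.1 kcal/mol barrier above the reactant. As to its height, the blind forecast of 68.0 kcal/mol for the barrier lies 3.1 kcal/mol under the calculated value.

How do the two sides compare? The step comes with a -7.8 kcal/mol reaction energy. The way back faces a reverse barrier of 78.9 kcal/mol above the product.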